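`[H]/N=[C:1](\C)[NH:4]/[CH:3]=[CH:6]\O`

C1 carries a methyl group and a double bond to an imine nitrogen, C6 carries a hydroxyl group and one hydrogen, and N4, which links C1 to C3, bears one hydrogen. C3 bears one hydrogen as well and is joined to C6 by a double bond. The step as drawn is `[H]/N=[C:1](\C)[NH:4]/[CH:3]=[CH:6]\O>>[H]/N=[C:1](\C)[CH:6](O)/[CH:3]=[N:4]/[H]`. The class of this step gathers steps that start from one molecule, drawn from two public data sets and recomputed at one level, in each of which, as here, a carbon-carbon bond forms, a carbon-nitrogen bond breaks, a carbon-nitrogen single bond becomes a double bond and a carbon-carbon double bond becomes a single bond. Membership goes by the changing bonds and by which of them share an atom, not by what else the molecule bears; the largest member has 10 non-hydrogen atoms.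

What kind of molecule is the reactant? It is an amidine with C1 as its carbon, and the two-carbon chain on N4 is an enol.

Which bonds change, and between which atoms? C1-C6 forms and N4-C1 breaks. N4-C3 rises to a double bond, and C6-C3 drops to a single bond. At the saddle point, C1, N4, C3 and C6 form a ring of four atoms.

What is new in the product? C6 is now a saturated carbon with four single bonds, to C1, C3, the hydroxyl oxygen and its hydrogen. C1 now has the imine nitrogen as its sole nitrogen neighbour, and the amidine is gone. N4 is the nitrogen of a second imine, with C3 as its carbon and its one hydrogen retained.

Both barriers count from the minimum at the reactant end of the path, at B3LYP-D3(BJ)/def2-SVP in the gas phase, with geometries and harmonic frequencies of that level; in this class one molecule passes through the saddle point. A barrier with zero-point energy is the electronic barrier plus the change in the energy that vibrations retain at absolute zero. This step's barrier goes from 64.1 kcal/mol in electronic energy to 61.5 kcal/mol with zero-point energy: by -2.6 kcal/mol. Over 194 counted steps of the class: a median correction of -2.3 kcal/mol, -3.1 kcal/mol to -1.6 kcal/mol for four in five; this step's correction lies inside that range. For a further step of the class: its electronic barrier less 2.3 kcal/mol, margin 0.8 kcal/mol: enough in at least four of five counted steps. What the median correction gives here, 61.8 kcal/mol, misses the computed 61.5 kcal/mol by 0.3 kcal/mol: inside the margin.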